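I start with the drawing: `CS[C:5](=[S:4])[O:6][C@@H:8](C)[CH2:2]CCOC(C)=O`. C8 is the carbon to watch. It carries O6, a methyl group and the methylene carbon C2. O6 leads to C5, and C5 carries the doubly bonded sulfur S4 and a second sulfur with a methyl group on it. C2 holds H2 and the chain that ends in the ester group. The same molecule, with the methyl group labelled, is `CS[C:5](=[S:4])[O:6][C@H:8](CCCOC(C)=O)[CH3:9]`. There the methyl carbon is C9, and H9 is one of its hydrogens.

I see two neighbours of C8 that can hand a hydrogen to S4. That makes a fork. I take the methylene carbon now: `CS[C:5](=[S:4])[O:6][C@@H:8](C)[CH2:2]CCOC(C)=O>>CS[C:5]([SH:4])=[O:6].CC(=O)OCC/[CH:2]=[CH:8]/C`. H2-S4 forms. H2-C2 breaks, and C8-O6 breaks. C2-C8 gains double-bond character, O6-C5 rises to a double bond, and C5-S4 drops to a single bond. I call this the methylene hydrogen E-alkene path.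

Now the methyl carbon: `CS[C:5](=[S:4])[O:6][C@H:8](CCCOC(C)=O)[CH3:9]>>CS[C:5]([SH:4])=[O:6].CC(=O)OCCC[CH:8]=[CH2:9]`. H9-S4 forms, H9-C9 breaks, and C8-O6 breaks. C9-C8 gains double-bond character, O6-C5 rises to a double bond, C5-S4 drops to a single bond, and the alkene is terminal. This is the methyl hydrogen path.

The third branch takes H2 again: `CS[C:5](=[S:4])[O:6][C@@H:8](C)[CH2:2]CCOC(C)=O>>CS[C:5]([SH:4])=[O:6].CC(=O)OCC/[CH:2]=[CH:8]\C`. The bonds are those of the E-alkene path. Its alkene is the other isomer, `C/[CH:8]=[CH:2]\CCOC(C)=O`. This is the methylene hydrogen Z-alkene path. In all three the reacting atoms form a ring of six atoms: S4, C5, O6, C8, the carbon that gives up its hydrogen, and that hydrogen.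

The forecaster reasoned that taking H2 from C2 would give an internal disubstituted alkene. It reasoned that the alkyl groups flanking the developing double bond would stabilise the transition state. The forecaster expected that taking H9 from C9 would give a terminal monosubstituted alkene lacking that stabilisation. The forecaster reasoned that the E-alkene path would hold the methyl group and the chain on opposite sides of the ring, while the Z-alkene path would force them to the same side. The forecaster expected that this would bring eclipsing into the Z-alkene ring. It judged that the disubstituted alkene would still keep the Z-alkene path beneath the methyl hydrogen path.

Here the level is ωB97M-V/def2-TZVP//B3LYP-D3(BJ)/def2-SVP in the gas phase, energies are told in electronic energy and a barrier is measured from the reactant at its lowest located minimum, save where something else is named. As for the three barriers, the blind forecast that the barriers would rise in the order the methylene hydrogen E-alkene path, the methylene hydrogen Z-alkene path and the methyl hydrogen path holds as far as the calculation tells them apart: in rising order of the barrier in electronic energy above the reactant at its lowest located minimum at ωB97M-V/def2-TZVP//B3LYP-D3(BJ)/def2-SVP in the gas phase: the methylene hydrogen E-alkene path, 39.5 kcal/mol; the methyl hydrogen path, 41.5 kcal/mol, and the methylene hydrogen Z-alkene path, 42.0 kcal/mol, about the same.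

Now I go to the bonds at the saddle points. By bond order is meant the Wiberg bond order in the IAO basis, by charge the IAO charge, at B3LYP-D3(BJ)/def2-SVP. I begin with the E-alkene path. H2-S4 has covered 31% of the way to its product bond order at the transition state of the methylene hydrogen E-alkene path. H2-C2 has covered 37% of the way to its product bond order. C8-O6 has covered 74% of the way to its product bond order.

I turn to the methyl hydrogen path. H9-S4 has covered 31% of the way to its product bond order at the transition state of the methyl hydrogen path. H9-C9 has covered 36% of the way to its product bond order. C8-O6 has covered 73% of the way to its product bond order.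

I finish with the Z-alkene path. H2-S4 has covered 29% of the way to its product bond order at the transition state of the methylene hydrogen Z-alkene path. H2-C2 has covered 36% of the way to its product bond order. C8-O6 has covered 72% of the way to its product bond order.

I place the saddle points on their paths: the transition state is central in all three paths. Inside each path I now rank the breaking carbon-oxygen bond. C8-O6 is further along than H2-S4 at the transition state of the methylene hydrogen E-alkene path, and C8-O6 is further along than H2-C2 at the transition state of the methylene hydrogen E-alkene path. At the transition state of the methyl hydrogen path, C8-O6 is further along than H9-S4, and at the transition state of the methyl hydrogen path, H9-C9 is less advanced than C8-O6. At the transition state of the methylene hydrogen Z-alkene path, C8-O6 is further along than H2-S4, and at the transition state of the methylene hydrogen Z-alkene path, H2-C2 is less advanced than C8-O6.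

Next I look at the carbon that gives up its hydrogen. I read off C2 with a charge of -0.25 e at the transition state of the methylene hydrogen E-alkene path, C2 with a charge of -0.26 e at the transition state of the methylene hydrogen Z-alkene path and C9 with a charge of -0.41 e at the transition state of the methyl hydrogen path.

Now I commit to the comparison. The methylene hydrogen E-alkene path is favoured over the methyl hydrogen path, of the paths computed. For that pair, the barrier in electronic energy above the reactant at its lowest located minimum at ωB97M-V/def2-TZVP//B3LYP-D3(BJ)/def2-SVP in the gas phase of the methylene hydrogen E-alkene path lies 2.0 kcal/mol below that of the methyl hydrogen path. For the two alkene isomers, the barrier in electronic energy above the reactant at its lowest located minimum at ωB97M-V/def2-TZVP//B3LYP-D3(BJ)/def2-SVP in the gas phase of the methylene hydrogen Z-alkene path lies 2.5 kcal/mol above that of the methylene hydrogen E-alkene path.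

I turn to the products. In rising order of the reaction energy in electronic energy between the separate, relaxed molecules of the two sides at ωB97M-V/def2-TZVP//B3LYP-D3(BJ)/def2-SVP in the gas phase: the methylene hydrogen E-alkene path, 15.0 kcal/mol, and the methylene hydrogen Z-alkene path, 15.2 kcal/mol, about the same; the methyl hydrogen path, 17.4 kcal/mol.

One more look at the barriers. I note a barrier on the methylene hydrogen E-alkene path of 34.6 kcal/mol in electronic energy above the reactant at its lowest located minimum at B3LYP-D3(BJ)/def2-SVP in the gas phase. Beside it stands a barrier on the methyl hydrogen path of 35.0 kcal/mol in electronic energy above the reactant at its lowest located minimum at B3LYP-D3(BJ)/def2-SVP in the gas phase. Then comes a barrier on the methylene hydrogen Z-alkene path of 36.7 kcal/mol in electronic energy above the reactant at its lowest located minimum at B3LYP-D3(BJ)/def2-SVP in the gas phase.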